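`[CH:1]#[N+:3][CH2-:8].C/[CH:9]=[CH:2]/C>>C[C@@H:9]1[CH:1]=[N:3][CH2:8][C@H:2]1C`

`[CH:1]#[N+:3][CH2-:8].CO/[CH:9]=[CH:2]/C>>CO[C@H:9]1[CH:1]=[N:3][CH2:8][C@@H:2]1C`

The pair shown is made of two reactions of a single class: each time, from left to right as drawn, a 1,3-dipolar cycloaddition of a nitrile ylide to an alkene.

Same in both the methyl member and the methoxy member: the nitrile ylide `[CH:1]#[N+:3][CH2-:8]` on the left-hand side, plus an open-chain alkene whose double bond joins C9 and C2, with a methyl group on C2. In the methyl member that alkene is `C/[CH:9]=[CH:2]/C`, in the methoxy member `CO/[CH:9]=[CH:2]/C`. The right-hand side is one molecule each time, a five-membered ring holding one nitrogen: `C[C@@H:9]1[CH:1]=[N:3][CH2:8][C@H:2]1C` for the methyl member, `CO[C@H:9]1[CH:1]=[N:3][CH2:8][C@@H:2]1C` for the methoxy member. New on the right: C1-C9 and C8-C2, both single bonds. C9-C2 drops to a single bond, the triple bond of the ylide stands as a double bond, and the formal charges on N3 and C8 are gone. No bond is gone outright. The one changed group sits on C9: a methyl group in the methyl member, a methoxy group in the methoxy member. On both sides that is directly on an atom whose bonds change: an alkene carbon on the left, a ring carbon bonded to C1 and C2 on the right.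

The reaction energies compared are electronic ones, from the single level B3LYP-D3(BJ)/def2-SVP; in the solvent model no structure is relaxed again: reactants and products stand as optimised in the gas phase; lower means further towards the negative; at 1.0 kcal/mol or less apart, two reaction energies are too close to call; one definition serves both members: right-hand side less left-hand side, taken between the separate, relaxed molecules of the two sides.

The methyl member has a reaction energy of -68.7 kcal/mol in the gas phase, the methoxy member one of -64.3 kcal/mol; the two differ by 4.4 kcal/mol, with the methyl member the lower.

For the reaction energy in a conductor-like polarizable continuum model of acetonitrile the calculation returns -68.4 kcal/mol for the methyl member and -64.0 kcal/mol for the methoxy member: the methyl member is lower in reaction energy by 4.4 kcal/mol.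

The difference, the methoxy member's reaction energy less the methyl member's, is itself a reaction energy: that of a formal exchange, the methoxy member's reaction run forwards and the methyl member's run backwards.

Between the gas phase and the conductor-like model of acetonitrile the shifts in reaction energy are +0.3 kcal/mol for the methyl member, +0.3 kcal/mol for the methoxy member: the difference stays at +4.4 kcal/mol, the same to the tenth.

From 315 reactions of this class 328 pairs were formed and counted: the median sizes are 0.5 kcal/mol for the shift of a reaction energy and 0.4 kcal/mol for the change of a difference; in eight pairs out of ten the change stays at 0.7 kcal/mol or less; for the 225 pairs that can be ranked in the gas phase, the ranking in the conductor-like model of acetonitrile is the same in 216, reversed in none and too close to call in 9; this pair was itself counted for the class.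

Given a further pair from this class, carry the difference in the gas phase over unchanged; eight times out of ten the difference in the conductor-like model of acetonitrile lies within 0.7 kcal/mol of that; of the 225 ranked pairs the ranking survives in 216; a difference changes by 0.4 kcal/mol in the median, a reaction energy on its own shifts by 0.5 kcal/mol: more, though not twice as much; the 0.7 kcal/mol reflects how the differences scatter, not how accurate the continuum model is.

In this pair the difference is the same to the tenth at both settings, within the rule's 0.7 kcal/mol; the ranking is the same both times: the methyl member lies lower in the gas phase and in the conductor-like model of acetonitrile.

How often such an estimate holds was counted on some computed cases of the class; for further cases it may hold less often.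

B3LYP-D3(BJ)/def2-SVP puts the gas-phase reaction energies too high: on the same geometries ωB97M-V/def2-TZVP gives -74.9 kcal/mol for the methyl member and -71.4 kcal/mol for the methoxy member.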